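What the drawing gives, starting with the groups around the reacting atoms: `CCC(C)(C)[CH:8]=[O+:9][BH-:4](C)C>>CCC(C)(C)[CH2:8][O:9][B:4](C)C`. As drawn, from left to right, this step is a hydride shift from boron to carbon in the Lewis adduct of a borane and a carbonyl compound.

On the left, C8 carries one hydrogen and a carbon that bears two methyl groups and an ethyl group. C8 is doubly bonded to O9, and O9 carries a formal plus charge. O9 is also bonded to B4, which carries a formal minus charge, two methyl groups and H4. The two formal charges cancel, leaving the reactant neutral overall. On the right, C8 holds two hydrogens, the former H4 among them, and a single bond to O9, with no formal charge on O9 or B4. Counting neighbours, C8 has three on the left and four on the right, while B4 has four on the left and three on the right. Two drawn bonds are at stake: the H4-C8 bond forms and the B4-H4 bond breaks, as H4 passes from B4 to C8. C8-O9 drops to a single bond.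

The level is B3LYP-D3(BJ)/def2-SVP throughout, and the kind of energy is electronic; the structures are the gas-phase ones throughout, and a solvent model is laid on them in single-point calculations; every barrier is taken from the reactant at its lowest located minimum. This step has a barrier of 12.9 kcal/mol in the gas phase and one of 14.4 kcal/mol in a conductor-like polarizable continuum model of toluene, a shift of +1.5 kcal/mol with the change of medium. Looking at all 257 counted steps of this class, the shifts centre on a median of +1.5 kcal/mol, with eight of ten inside +1.1 kcal/mol to +1.9 kcal/mol; this step, itself counted, lies within that span. For a further step that belongs to this class, to get the barrier in the conductor-like model of toluene, add 1.5 kcal/mol to the one in the gas phase; the margin that goes with the estimate is 0.4 kcal/mol, the span's greatest distance from the median; the margin takes up the spread of the shift: how near a continuum model comes to a real solvent is another matter. For the step at hand, 12.9 kcal/mol plus 1.5 kcal/mol gives 14.4 kcal/mol, the very value computed in the conductor-like model of toluene, to the tenth; with nothing added the gap would be 1.5 kcal/mol.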